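What sits at the reacting atoms of this nitrile oxide and this imine, and which bonds change between them?

Start with the drawing: `Cl[C:7]#[N+:6][O-:5].FC(F)(F)/[N:2]=[CH:4]/c1ccccc1>>FC(F)(F)[N:2]1[C:7](Cl)=[N:6][O:5][C@@H:4]1c1ccccc1`. The step drawn here, read from left to right, is a 1,3-dipolar cycloaddition of a nitrile oxide to an imine.

Look at the groups on the atoms that react. The nitrile oxide, `[O-:5][N+:6]#[C:7]Cl`, is a chain of three atoms with a chlorine on its carbon end: C7 bears the chlorine and a triple bond to N6, N6 bears a formal positive charge, and O5, at the other end, bears a formal negative charge. The imine, `FC(F)(F)/[N:2]=[CH:4]/c1ccccc1`, has its double bond between N2 and C4. A trifluoromethyl group sits on N2, and C4 bears a phenyl ring and one hydrogen.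

Now the bonds. Two bonds form. C7-N2 forms between the carbon that bears the chlorine and the nitrogen that bears the trifluoromethyl group, and O5-C4 forms between the terminal oxygen and the carbon that bears the phenyl ring. N2-C4 drops to a single bond, and C7-N6 drops to a double bond.

The product, `FC(F)(F)[N:2]1[C:7](Cl)=[N:6][O:5][C@@H:4]1c1ccccc1`, has a five-membered ring, with N2, C7, N6, O5 and C4 in that order, and it carries no formal charges. C4 is a stereocentre there, drawn with one configuration.

A barrier is counted from the separated molecules; nothing was optimised in a solvent model: the gas-phase geometries are kept, and the energy in such a model is computed on them as they are; barriers are told in electronic energy, at B3LYP-D3(BJ)/def2-SVP. For this step the calculation gives a barrier of 3.8 kcal/mol in the gas phase and of 5.1 kcal/mol in a conductor-like polarizable continuum model of toluene: the change of medium shifts the barrier by +1.3 kcal/mol. Across the 73 steps counted in this class, this change of medium moves the barrier by +1.1 kcal/mol in the median; +0.4 kcal/mol to +1.7 kcal/mol covers eight of ten steps; this step, itself counted, lies within that span. If a further step of this class is in question, its barrier in the gas phase plus 1.1 kcal/mol stands for the one in the conductor-like model of toluene, the margin being 0.7 kcal/mol, the span's greatest distance from the median; no error of a continuum model is in that margin, only the spread of the shift; with 0.7 kcal/mol of margin on 1.1 kcal/mol, eight cases of ten share the sign of the shift, while its size runs from +0.4 kcal/mol to +1.7 kcal/mol. For the step at hand, 3.8 kcal/mol plus 1.1 kcal/mol gives 4.9 kcal/mol; the barrier computed in the conductor-like model of toluene is 5.1 kcal/mol, so that 0.2 kcal/mol lies between the two, inside the margin; without the 1.1 kcal/mol of the rule the gap is 1.3 kcal/mol.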